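What changes, bond by bond, when `Cl[C:2]1=[CH:7][C@@H:1](c2ccccc2)[N:4]=[N:6][CH2:5]1>>Cl[C:2](/[CH:7]=[CH:1]/c1ccccc1)=[CH2:5].[N:4]#[N:6]` runs from left to right?

Two bonds have to break, C1-N4 and C5-N6, and every bond to be made joins atoms already linked in the ring. As drawn, from left to right, this step is a retro-Diels-Alder loss of dinitrogen from a 3,6-dihydropyridazine to a diene. Let us go through it patiently, beginning with the reactant, `Cl[C:2]1=[CH:7][C@@H:1](c2ccccc2)[N:4]=[N:6][CH2:5]1`. Read around the ring and you meet six atoms: C2, C7, C1, N4, N6 and C5, with C5 bonded back to C2. Two double bonds are drawn in it, one between C2 and C7 and one between N4 and N6. C2 carries the chlorine atom. C7 carries one hydrogen. C1 carries the phenyl group and one hydrogen, and it is the one stereocentre of the molecule. C5 is a methylene carbon. Neither nitrogen carries a hydrogen: N4 has C1 as its carbon neighbour, and N6 has C5.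

Now the changes. C1-N4 breaks and C5-N6 breaks, and that cuts both links between the nitrogen pair and the carbon atoms. The nitrogen pair leaves as `[N:4]#[N:6]`, and N6-N4 rises to a triple bond. Among the carbon atoms, C1-C7 rises to a double bond, C2-C5 rises to a double bond, and C7-C2 drops to a single bond. The ring is gone, and the carbon fragment is the open chain `Cl[C:2](/[CH:7]=[CH:1]/c1ccccc1)=[CH2:5]`: C2 bears the chlorine and the terminal methylene C5, and the double bond between C7 and C1 is drawn trans, with C1 no longer a stereocentre.

Barriers from the reactant at its lowest located minimum, in electronic energy, in the gas phase, on geometries optimised at B3LYP-D3(BJ)/def2-SVP. This step's barrier reads 7.1 kcal/mol at B3LYP-D3(BJ)/def2-SVP and 10.2 kcal/mol at ωB97M-V/def2-TZVP, a move by +3.1 kcal/mol. That move has a median of +3.3 kcal/mol in its class (326 steps computed alike) and runs from +2.5 kcal/mol to +4.4 kcal/mol in eight of ten: this step lies inside that span. The barrier at B3LYP-D3(BJ)/def2-SVP with the class's median added came within 1.1 kcal/mol of the barrier at ωB97M-V/def2-TZVP in eight of ten or more of these steps: allow for as much on a next step of the class. For this step too the sum came within the allowance: 10.4 kcal/mol, 0.2 kcal/mol from its barrier at ωB97M-V/def2-TZVP.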